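How far along its path does the saddle point of this step lie, and does this step go with the others of its class?

Let us begin at the reactant end of the path, where every bond is still as drawn on the left, and write the step out from there: `CCC[C-:4]([CH:1]=[CH2:5])[N+:6]#[C:7]C>>CCC[C:4]1=[CH:1][CH2:5][C:7](C)=[N:6]1`. As drawn, from left to right, this step is a 1,5-electrocyclisation of a C-vinyl nitrile ylide.

Stay with the reactant for a moment and walk along its atoms. It is an open-chain molecule with a formal charge on each of two neighbouring atoms. C4 carries the negative charge, and N6, bonded to it, carries the positive one. Three groups meet at C4: the propyl chain, N6 and the vinyl group. The vinyl carbon attached to C4 is C1, which bears one hydrogen. The other vinyl carbon is C5, a methylene end, joined to C1 by a double bond. From N6 a triple bond runs on to C7, and C7 bears a methyl group. So the reacting atoms lie in a row of five: C5, C1, C4, N6, C7. The propyl chain stands on the middle atom of that row, the methyl group on one end, and the other end carries only its two hydrogens.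

Now read across to the right-hand side. C7-C5 forms, and it is the one new bond of the step: it joins the two ends of the row, so a ring closes. C4-C1 rises to a double bond. C1-C5 drops to a single bond. No link between atoms is lost, and C4 and N6 stay joined. The drawn product carries no formal charges. Its ring holds five atoms, which are C4, C1, C5, C7 and N6. In that ring C7 is doubly bonded to N6 and keeps its methyl group, C4 keeps its propyl chain, C1 keeps its one hydrogen, and C5 remains a methylene group, now standing between C1 and C7.

At B3LYP-D3(BJ)/def2-SVP in the gas phase: electronic energies, counted from the minimum at the reactant end of the path; a bond's progress is the share made of its change in Wiberg bond order between the path's two ends. 11.9 kcal/mol up to the saddle point, -42.9 kcal/mol from end to end of the path. The saddle point in numbers: C7-C5 2.44 Å (bond order 0.32). The 66 steps of its class, computed alike, have a median of 25% for how far the forming bond has come at the saddle point, and eight of ten lie between 24% and 25%; here it is 25%: this step lies at the upper edge of that span, within a point of its end. These steps split at their median reaction energy, -42.9 kcal/mol: the more downhill half has its saddle points at a median of 24%, the other half at 25%: within a point of each other: in this class the two halves do not part; this step is of the more downhill half. Beside two other classes computed alike, from the most downhill on, each with its median reaction energy and the median of how far the bonds have come at its saddle points: this step's class, 66 steps: -42.9 kcal/mol, 25%; a 1,4-shift of a hydrogen from the syn alkyl group of a carbonyl oxide to its end oxygen, 39 steps: -17.0 kcal/mol, 43%; a four-electron ring opening of a 1-azetine, 330 steps: -6.0 kcal/mol, 47%. Eight of ten or more of the steps of this step's class keep within one point of its median; allow for as much on a next step of the class. With the geometries unchanged, a better level, ωB97M-V/def2-TZVP, gives this step a reaction energy of -51.7 kcal/mol. At ωB97M-V/def2-TZVP the median reaction energy for this step's class would be about -51 kcal/mol in place of -42.9 kcal/mol.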